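B: Which new carbon-carbon bond is the shorter at the transition state?

A: Begin with the step as drawn: `COc1c2occc2c(c(/[CH:5]=[CH:6]/C(=O)c2ccc(C#N)cc2)c1)OC.[CH:7]1=[CH:9]C[CH:3]=[CH:2]1>>COc1c(cc(c2c1cco2)OC)[C@H:5]1[C@@H:9]2[CH:7]=[CH:2][C@@H:3](C2)[C@@H:6]1C(=O)c1ccc(C#N)cc1`. This is a Diels-Alder reaction.

B: What has to change?

A: C5-C9 and C6-C3 are the new bonds. C5-C6 becomes single, C9-C7 falls to a single bond, C2-C3 drops to a single bond, and C7-C2 becomes double.

B: What sits on the reacting atoms?

A: C5 carries an aryl group with two methoxy groups and a fused furan ring. C6 carries the carbonyl group, whose other side is a benzene ring bearing the cyano group. In the cyclopentadiene, a methylene group joins C3 and C9.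

B: C5 and C6 carry different groups. What are the two lengths at the saddle point?

A: C5-C9 at the saddle, 2.04 Å, is shorter than C6-C3, 2.36 Å.

B: And in the product?

A: The product has C5-C9 measuring 1.57 Å at the path's product end, with C6-C3 measuring 1.58 Å at the product end.

B: What do the bond orders say at the transition state?

A: A word on terms: Wiberg bond orders and charges come from GFN2-xTB. The new bonds show a C5-C9 bond order of 0.41 at the saddle point, with a C6-C3 bond order of 0.24.

B: What about C5-C6, C9-C7, C7-C2 and C2-C3?

A: The alkene bond of the substrate has a C5-C6 bond order of 1.38. Around the cyclopentadiene ring there are a C9-C7 bond order of 1.40, a C7-C2 bond order of 1.41 and a C2-C3 bond order of 1.49.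

B: Which partner gives electrons?

A: The cyclopentadiene has given up electron density at the saddle point, and the substrate has taken up electron density at the saddle point.

B: What is the barrier?

A: Behind both geometries and energies stands the neural network potential OrbMol v2. The potential aims to copy ωB97M-V with def2-TZVPD. A small network taught on like steps at the potential's target DFT level corrected both geometries and energies. Throughout, the measure is gas-phase electronic energy, from the complex of both partners. The computation yields a 19.2 kcal/mol barrier. The start is one located arrangement of the partners, in one conformer, which need not be the lowest.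

B: Where does the step come out?

A: For the step as drawn, there is an energy change of -17.0 kcal/mol from the first minimum to the last. The carbonyl group on the alkene lies under the diene (endo), and the other approach is not told here.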